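What can be said about a reaction before a single number exists? Take `OC(=O)C[C@@]12[C@@H](C(O)=O)NC[C@@H]1[C@H]1[N:1](CCC[CH2:4][Br:6])CC=C[C@H]1O2>>C1N[C@H](C(O)=O)[C@@]2([C@H]1[C@H]1[N+:1]3(CCC[CH2:4]3)CC=C[C@H]1O2)CC(O)=O.[Br-:6]`. The forecaster reasoned that a neutral molecule would become an ion pair here, and that such a step should be costly. The reaction is a cyclisation in which an amine drives out bromide from its own chain. The N1-C4 bond forms and C4-Br6 breaks. The new ring of the product has five members.

What does the tether buy? The forecaster argued that the chain would hold N1 near C4, and that few rotors would have to freeze. The free energy barrier should therefore stay close to the enthalpic one. What does the tether cost? The short chain should force a bent approach at C4, and that bend should add some penalty. What of the nitrogen itself? N1 was expected to attack a little slowly next to its branched ring carbon. And the leaving group? Bromide should depart readily from a weak bond to C4. The acid groups and the secondary amine might also reach the departing bromide, and that contact could lower the barrier somewhat. How high, then? The forecaster concluded that these items would yield one definite barrier.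

What of the geometry? The forecaster reasoned that C4-Br6 would have to stretch strongly, so that charge would develop late. N1-C4 should be well formed, and it should stay slightly long because of the short ring and the branched neighbour at N1.

So what does the calculation have to say? The neural network potential OrbMol v2 yielded both geometries and energies. As for the energies, counting starts at the reactant-side minimum, with gas-phase free energy (298 K, 1 atm, low modes after Grimme), except where stated. What is the balance between the two sides? The step comes with a 2.1 kcal/mol reaction energy, from one end of the path to the other, the products staying together as an ion pair. How high is the barrier between them? The calculation yields a 26.7 kcal/mol barrier; the blind guess of 24.0 kcal/mol for the barrier came out 2.7 kcal/mol too low. The path was traced from one initial conformer.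

Bond orders are Wiberg's, taken from GFN2-xTB. How far has each bond changed at the transition state? The computed structure has N1-C4 with a bond order of 0.36 in the transition structure and C4-Br6 with a bond order of 0.52.

What do the distances add? The product has N1-C4 measuring 1.51 Å at the end of the path. The saddle point has N1-C4 measuring 2.00 Å at the transition state. The guess of 2.05 Å for N1-C4 lay 0.05 Å too long.

The breaking bond remains. The reactant shows a C4-Br6 separation of 1.95 Å at the reactant end. The saddle point shows a C4-Br6 length of 2.53 Å at the saddle. The forecast of 2.55 Å for C4-Br6 came out 0.02 Å too long. The potential was fitted to ωB97M-V/def2-TZVPD. The reaction energy is uphill only because nothing solvates the ions in the gas phase: in a polar solvent such a ring closure runs downhill, to the ammonium salt.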